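`C[C:4](C)=[N+:8]=[CH-:5].N[CH:9]=O`

Two bonds have to form, C5-H9 and C4-C9, and one bond, C9-H9, breaks. The reaction is `C[C:4](C)=[N+:8]=[CH-:5].N[CH:9]=O>>C[C:4](C)([N:8]=[CH2:5])[C:9](N)=O`. In `C[C:4](C)=[N+:8]=[CH-:5]` the nitrogen N8 carries a formal positive charge and stands between two carbons: C4, which bears two methyl groups, and C5, which bears one hydrogen and a formal negative charge. In `N[CH:9]=O` the carbon C9 holds the oxygen, the amino group and the hydrogen H9. In the product `C[C:4](C)([N:8]=[CH2:5])[C:9](N)=O` the former H9 sits on C5, which is now a methylene end doubly bonded to N8. C9 keeps its oxygen and its amino group and is attached to C4. C4-N8, drawn double in the reactant, drops to a single bond. The formal charges of the reactant are gone in the product.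

All three stationary structures, the saddle point and the minima on both sides of it, were optimised at B3LYP-D3(BJ)/def2-SVP in the gas phase; any other level enters as a single point on these structures. How high is the barrier of this step at the level of the geometries, and by how much does the number differ at each of the other levels? The convention comes before the energies: unless something else is named, an energy here is an electronic energy at B3LYP-D3(BJ)/def2-SVP in the gas phase, and a barrier is counted from the separated molecules. For the hydrogen transfer and the carbon-carbon bond formation the calculation finds a barrier in electronic energy above the separated molecules at B3LYP-D3(BJ)/def2-SVP in the gas phase that comes to 18.0 kcal/mol. The next level on these structures yields a barrier in electronic energy above the separated molecules at B3LYP/def2-SVP//B3LYP-D3(BJ)/def2-SVP in the gas phase that comes to 24.5 kcal/mol. Against the level of the geometries, going from B3LYP-D3(BJ)/def2-SVP to B3LYP/def2-SVP//B3LYP-D3(BJ)/def2-SVP, in electronic energy in the gas phase, raises the barrier, counted from the separated molecules, by 6.5 kcal/mol. The remaining level has another functional and another basis set, and the result there is a barrier in electronic energy above the separated molecules at M06-2X/def2-TZVP//B3LYP-D3(BJ)/def2-SVP in the gas phase that comes to 23.1 kcal/mol. For this last comparison, going from B3LYP-D3(BJ)/def2-SVP to M06-2X/def2-TZVP//B3LYP-D3(BJ)/def2-SVP, in electronic energy in the gas phase, raises the barrier, counted from the separated molecules, by 5.1 kcal/mol.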